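Take the groups at the reacting atoms, and keep the drawing in front of you: `N[CH:1]=[CH2:5].C#[C:7][NH2:9]>>C#[C:7][CH2:5][CH:1](N)[NH2:9]`. In this step, as in every member of its class, a carbon-carbon bond forms, a carbon-nitrogen bond forms, a carbon-nitrogen bond breaks and a carbon-carbon double bond becomes a single bond; the members are steps that start from two molecules, all from a public data set and recomputed here. For the class it counts which bonds change and which of them share an atom, nothing else in the molecules; no member has more than 10 non-hydrogen atoms.

What do you have here? `[CH2:5]=[CH:1]N` is an alkene with an amino group on C1; C1 also carries one hydrogen, and its partner in the double bond, C5, is a methylene end with no substituent. `C#[C:7][NH2:9]` is an alkyne with a terminal carbon at one end and C7 at the other, and C7 bears the amino nitrogen N9. Which atoms meet? C5 meets C7, and the new carbon-carbon bond C5-C7 forms. N9 meets C1: C1-N9 forms and N9-C7 breaks, and the amino group passes from the alkyne to the alkene. C1-C5 drops to a single bond. What ring do you find at the saddle point? C1, C5, C7 and N9 make a ring of four atoms there. And the product? C1 now bears two amino groups and one hydrogen, C5 is a methylene link between C1 and C7, and C7 holds C5 where it held N9.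

Counted from the separated molecules: electronic energies, gas phase, geometries from B3LYP-D3(BJ)/def2-SVP throughout. This step's barrier is 43.1 kcal/mol at M06-2X/def2-TZVP and 39.6 kcal/mol at ωB97M-V/def2-TZVP: it moves by -3.5 kcal/mol. Among the 217 steps of its class computed alike the median move is -0.9 kcal/mol; between -2.0 kcal/mol and +0.2 kcal/mol lie eight of ten: this step lies under the lower end of that span. The class's median move, -0.9 kcal/mol, is smaller than the allowance, so it is the allowance that counts; take the barrier at M06-2X/def2-TZVP of a next step computed alike and add the median of its class; the barrier at ωB97M-V/def2-TZVP should lie within 1.1 kcal/mol of that: in the class itself that held for eight of ten or more of the steps. With nothing added this step's barriers at M06-2X/def2-TZVP and at ωB97M-V/def2-TZVP lie 3.5 kcal/mol apart; once the median is added the distance is 2.6 kcal/mol (the sum: 42.2 kcal/mol): outside the allowance. This step is one of the 217 steps counted.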